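Exam question: follow the step `CC(C)(C)[C:2](=[O:4])[N-:3][N+:6]#[C:5]c1cccnc1>>CC(C)(C)[c:2]1[o:4][c:5](-c2cccnc2)[n:6][n:3]1` along its path, from the reactant end to the product end, and say which bond forms, where the transition state lies and how high the barrier is.

The answer starts at the reactant end, with `CC(C)(C)[C:2](=[O:4])[N-:3][N+:6]#[C:5]c1cccnc1`, where every bond stands as drawn. Here C2 carries the tert-butyl group, a double bond to O4 and a single bond to N3. N3 bears the formal negative charge and is joined to N6. N6 bears the formal positive charge and is joined by a triple bond to C5, and C5 carries the pyridine ring. The five atoms O4, C2, N3, N6 and C5 form an open chain, with O4 at one end and C5 at the other.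

The right-hand side is `CC(C)(C)[c:2]1[o:4][c:5](-c2cccnc2)[n:6][n:3]1`. This molecule holds a five-membered ring, with the tert-butyl group and the pyridine ring as its two substituents.

The step drawn here, read from left to right, is a ring closure of an N-acyl nitrile imine to a 1,3,4-oxadiazole.

Only one bond is drawn as new, C5-O4, and it closes the ring. No bond of the chain breaks. With the ring bonds written out, C2-O4 is double on the left and single on the right, N3-C2 is single on the left and double on the right, and C5-N6 is triple on the left and double on the right. In the ring, O4 stands between C2 and C5, and N3 and N6 are neighbours.

Following this along the path takes energies and bond orders. The setting, unless another is named: electronic energy, B3LYP-D3(BJ)/def2-SVP, the gas phase, with a barrier measured from the minimum at the reactant end of the path. Charges are IAO charges and bond orders are Wiberg bond orders in the IAO basis.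

Where does the transition state lie? The transition state comes at 29% of the stretch of the path in which the bonds change. Judged by how far the bond change has come at the transition state, 16% (under 40% early, over 60% late), the transition state is early; the per cent of the stretch says where it lies on the way, which is another measure. The path runs in one stage.

How high is the climb to it? The calculation gives a barrier of 6.0 kcal/mol at B3LYP-D3(BJ)/def2-SVP in the gas phase, in electronic energy, above the minimum at the reactant end of the path. Beside it stands a barrier of 4.7 kcal/mol at ωB97M-V/def2-TZVP//B3LYP-D3(BJ)/def2-SVP in the gas phase, in electronic energy, above the minimum at the reactant end of the path.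

How long is C5-O4 at the transition state? 29% into the stretch of the path in which the bonds change, the electronic energy at B3LYP-D3(BJ)/def2-SVP in the gas phase stands at 6.0 kcal/mol above the minimum at the reactant end of the path; C5-O4 is 2.31 Å long (bond order 0.21).

At what point of the stretch has C5-O4 made half of its change? C5-O4 has made half of its change by 63% of the stretch of the path in which the bonds change.

C5-O4 is the bond to read once more. 99% into the stretch of the path in which the bonds change, the electronic energy at B3LYP-D3(BJ)/def2-SVP in the gas phase stands at 21.3 kcal/mol below the minimum at the reactant end of the path; C5-O4 is 1.44 Å long (bond order 1.01).

At 99% of that stretch the path is not yet at its end: the energy there lies 11.3 kcal/mol above the minimum at the product end of the path. The step as a whole has a -32.6 kcal/mol reaction energy at B3LYP-D3(BJ)/def2-SVP in the gas phase, in electronic energy, between the minima at the two ends of the path. B3LYP-D3(BJ)/def2-SVP puts this step's reaction energy too high: on the same geometries ωB97M-V/def2-TZVP gives -42.7 kcal/mol.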